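`CC[S@:3](=O)[O:5][CH2:1][C:6]#[C:2]C1CCC1`

An ethyl group and a doubly bonded oxygen sit on S3, and a cyclobutyl group sits on C2, in the step drawn as `CC[S@:3](=O)[O:5][CH2:1][C:6]#[C:2]C1CCC1>>CC[S:3](=O)(=[O:5])[C:2](C1CCC1)=[C:6]=[CH2:1]`. The step drawn here, read from left to right, is a [2,3] rearrangement of a propargyl sulfinate to an allenyl sulfone. The reactant, `CC[S@:3](=O)[O:5][CH2:1][C:6]#[C:2]C1CCC1`, is a sulfinate ester: S3 has a defined configuration as drawn and is tied through O5 to the methylene carbon C1. C1 stands on C6, and C6 is joined by a triple bond to C2. At the saddle point the reacting atoms C1, C6, C2, S3 and O5 form a ring of five atoms. C2-S3 forms, joining the sulfur to the alkyne carbon that bears the cyclobutyl group, and C1-O5 breaks, parting the methylene carbon from that oxygen. What is new in the product, `[CH2:1]=[C:6]=[C:2](C1CCC1)[S:3](=O)(=[O:5])CC`, is this: O5-S3 is a double bond, and S3 now bears two doubly bonded oxygens, the ethyl group and C2; C2-C6 and C6-C1 are the two double bonds of an allene that ends in the methylene carbon C1.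

Electronic energies in the gas phase, barriers from the reactant at its lowest located minimum; both levels on geometries from B3LYP-D3(BJ)/def2-SVP. The barrier of this step: 37.3 kcal/mol at M06-2X/def2-TZVP; 34.5 kcal/mol at ωB97M-V/def2-TZVP; the move, -2.8 kcal/mol. The median move among 85 steps of its class computed alike is -2.7 kcal/mol; eight of ten of those steps lie between -3.8 kcal/mol and -1.9 kcal/mol: this step lies inside that span. What carries over to a next step computed alike is the barrier at M06-2X/def2-TZVP plus the class's median, with an allowance of 1.1 kcal/mol, as an estimate of the barrier at ωB97M-V/def2-TZVP: among the steps counted the allowance covered eight of ten or more. Left as it stands, this step's 37.3 kcal/mol at M06-2X/def2-TZVP lies 2.8 kcal/mol from its barrier at ωB97M-V/def2-TZVP; the sum with the median is 34.6 kcal/mol, 0.1 kcal/mol the distance left: within the allowance. The 85 steps counted do not include this step.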